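The first reaction is `C=[CH2:8].NO[C:10](N)=[O:1]>>C=[CH:8][C:10](N)(ON)[OH:1]`, and the second reaction is `O[CH:6]=[O:12].C[CH2:3][OH:5]>>C[CH2:3][O:12][CH:6](O)[OH:5]`. How far apart do the barrier of ethylene adding to a carbamate and the barrier of ethanol adding to formic acid stand in electronic energy, and how far apart in free energy?

I read these drawings the way I read any scheme, starting with what goes in. In the first reaction ethylene meets a carbamate. Ethylene is a carbon-carbon double bond with hydrogens on both carbons and no other group; C8 is one of those carbons and H8 is one of the hydrogens on it. The carbamate has a carbonyl, with C10 double-bonded to O1. C10 also carries an amino group and a single-bonded oxygen, and that oxygen carries a further amino group. All the hydrogens of the carbamate sit on those nitrogens, while those of ethylene sit on carbon.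

Now read across the arrow. C8-H8 breaks. H8 lands on the carbonyl oxygen: O1-H8 forms, and a hydroxyl group appears. C8 goes to the carbonyl carbon: C10-C8 forms, a new carbon-carbon bond. C10-O1 drops to a single bond. Neither the amino group nor the aminooxy group on C10 is touched, and the double bond of ethylene is still there in the product, now as a vinyl group. The product carbon C10 holds four different groups: vinyl, hydroxyl, amino and aminooxy. The carbonyl is gone. At the transition state C8, H8, O1 and C10 form a ring of four atoms.

The second reaction starts from formic acid and ethanol. In formic acid, C6 carries a hydrogen, a hydroxyl group and the carbonyl oxygen O12. Ethanol is an ethyl group whose methylene carbon C3 is bonded to the hydroxyl oxygen O5. The hydrogens of formic acid sit on C6 and on its hydroxyl oxygen; those of ethanol sit on its two carbons and on O5.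

Across this arrow the ethanol is taken apart. C3-O5 breaks. C3-O12 forms, so the ethyl group now hangs on what was the carbonyl oxygen. O5-C6 forms, and O5 brings its hydrogen with it, so a new hydroxyl group stands on C6. C6-O12 drops to a single bond. The product carbon C6 holds its own hydrogen, two hydroxyl groups and an ethoxy group through O12. The carbonyl is gone here too. At the transition state C3, O5, C6 and O12 form a ring of four atoms.

Side by side, the drawings have a good deal in common. Both turn a carbonyl carbon into a carbon with four single bonds, both put a new group on the carbonyl oxygen and both put a new group on the carbonyl carbon. The fragments are another matter. In the first reaction they are a hydrogen and a vinyl group, won from a carbon-hydrogen bond of ethylene. In the second reaction they are an ethyl group and a hydroxyl group, won from a carbon-oxygen bond of ethanol. The new bond at the carbonyl carbon is carbon-carbon in the first reaction and carbon-oxygen in the second. The carbamate brings nitrogens along, and the second reaction has none.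

On how the pair was chosen, in the first reaction a hydrogen is among the atoms whose bonds form or break, in the second reaction none is; both start from two molecules and end as one; the two are paired because their electronic barriers lie within 5.0 kcal/mol, their heavy atoms within three, they share no molecule and are not of one class.

The level is ωB97M-V/def2-TZVP on geometries from B3LYP-D3(BJ)/def2-SVP in the gas phase throughout; each barrier is counted from the separated molecules. A frequency calculation at B3LYP-D3(BJ)/def2-SVP gives the zero-point and thermal terms; the temperature is 298.15 K.

The barrier of the first reaction, kind by kind, in kcal/mol: 74.3 (electronic energy), 73.0 (with zero-point energy), 72.0 (enthalpy), 84.2 (free energy, harmonic, 1 atm), 82.3 (free energy, low modes after Grimme, 1 M). The barrier of the second reaction, kind by kind, in kcal/mol: 71.8 (electronic energy), 71.7 (with zero-point energy), 71.0 (enthalpy), 83.4 (free energy, harmonic, 1 atm), 81.7 (free energy, low modes after Grimme, 1 M).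

Moving the standard state from 1 atm to 1 M lowers both free-energy barriers by 1.9 kcal/mol at 298.15 K (RT ln 24.46): in each reaction two molecules become one saddle point. Apart from the standard state, the last step moves the first reaction's barrier by about -0.1 and the second's by about +0.1 kcal/mol: the low modes' treatment after Grimme.

In electronic energy the first reaction's barrier is the higher by 2.5 kcal/mol; in free energy (low modes after Grimme, 1 M) the two lie within 1.0 kcal/mol of each other: the gap has closed to within that mark. Step by step, the first reaction's barrier less the second's changes by -1.2 with zero-point energy, by -0.3 on the way to enthalpy, by -0.2 on the way to free energy and by -0.2 kcal/mol in the last step: together -1.9 kcal/mol, from +2.5 kcal/mol in electronic energy to +0.6 kcal/mol in free energy (low modes after Grimme, 1 M); a plus raises the first reaction's barrier against the second's. No other step moves the gap as far as zero-point energy does; among pairs of this kind (a hydrogen at the changing bonds in one reaction alone; both from two molecules to one) chosen as this one is, computed alike, in which one step leads at all, it is that step in 57 of every 100. With zero-point energy the first reaction's barrier changes by -1.3 and the second reaction's by -0.1 kcal/mol: the lower step is the first reaction's.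

In the ethylene drawing, C8-H8 sits on one carbon of the double bond, next to the carbon that carries no label.

The drawings show eight bonds to hydrogen at the start of the first reaction and eight at the start of the second. Above 2,500 cm-1 the first reaction has eight modes in the two separate molecules and seven at the saddle point, the second eight and eight; in both the first count equals the number of bonds to hydrogen atoms; C8-H8, the one bond to hydrogen that breaks in the first reaction, stands beside one such mode that is missing at its saddle point; the second reaction has no bond to hydrogen that breaks and keeps every such mode. The modes above 2,500 cm-1 move the first reaction's barrier by -5.2 and the second's by +0.4 kcal/mol: the first reaction's part is the lower; all other modes together move the first's by +3.9 and the second's by -0.5 kcal/mol. In this pair, as in 67 of 100 of its kind, the lower zero-point step is that of the reaction with a hydrogen among the atoms whose bonds form or break; here every pair of the kind is counted, whichever step leads, and only the two zero-point steps are compared. Stretches of bonds to hydrogen make up the modes above 2,500 cm-1; the first reaction's saddle point has one such stretch fewer than the two separate molecules, that of the bond to hydrogen that breaks, and that stretch's zero-point energy comes off the barrier; the modes above 2,500 cm-1 put 5.6 kcal/mol between the two zero-point steps, and all other modes together close 4.4 kcal/mol of that gap again.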